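In the azide `Fc1c(F)c(F)c([N:7]=[N+:3]=[N-:9])c(F)c1F`, N7 is the nitrogen bonded to the pentafluorophenyl ring, N3 stands between N7 and the free end N9, and every ring carbon apart from the one bearing N7 carries fluorine. In `CCS(=O)(=O)[C:2]#[N:6]`, C2 is the carbon of the cyano group, triply bonded to N6 and joined on its other side to the sulfur of an ethylsulfonyl group. The two molecules combine as follows: `Fc1c(F)c(F)c([N:7]=[N+:3]=[N-:9])c(F)c1F.CCS(=O)(=O)[C:2]#[N:6]>>CCS(=O)(=O)[c:2]1[n:7](-c2c(F)c(F)c(F)c(F)c2F)[n:3][n:9][n:6]1`. The step drawn here, read from left to right, is a 1,3-dipolar cycloaddition of an organic azide to a cyano group. Two bonds form, N7-C2 and N9-N6. The product `CCS(=O)(=O)[c:2]1[n:6][n:9][n:3][n:7]1-c1c(F)c(F)c(F)c(F)c1F` holds a five-membered ring of one carbon and four nitrogen atoms. The ethylsulfonyl group stays on C2 and the pentafluorophenyl ring stays on N7, so these two groups sit on neighbouring ring atoms.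

The saddle point of this step and the minima on both sides were optimised at B3LYP-D3(BJ)/def2-SVP, and each further level named below is a single point on those structures. How high is the barrier, and what is the energy of the whole step? How far does each of these two numbers differ from one level to the next? Unless something else is named, barriers are counted from the separated molecules and given in electronic energy, in the gas phase, at B3LYP-D3(BJ)/def2-SVP. For the saddle point, the calculation gives an 8.6 kcal/mol barrier in electronic energy above the separated molecules at B3LYP-D3(BJ)/def2-SVP in the gas phase. The step as a whole has a reaction energy that comes to -35.9 kcal/mol in electronic energy between the separate, relaxed molecules of the two sides at B3LYP-D3(BJ)/def2-SVP in the gas phase. These two numbers serve as the reference for everything that comes next.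

The first change concerns the basis set alone. What do the two numbers become at B3LYP-D3(BJ)/def2-TZVP, where the name of the functional stays and the basis set is replaced? The saddle point now has a 15.1 kcal/mol barrier in electronic energy above the separated molecules at B3LYP-D3(BJ)/def2-TZVP//B3LYP-D3(BJ)/def2-SVP in the gas phase. For the whole step there is a reaction energy that comes to -27.9 kcal/mol in electronic energy between the separate, relaxed molecules of the two sides at B3LYP-D3(BJ)/def2-TZVP//B3LYP-D3(BJ)/def2-SVP in the gas phase. With B3LYP-D3(BJ)/def2-SVP as the reference, B3LYP-D3(BJ)/def2-TZVP//B3LYP-D3(BJ)/def2-SVP gives a barrier, counted from the separated molecules, that is 6.5 kcal/mol higher, in electronic energy in the gas phase.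

A second functional enters next, first with the basis set of the reference. What does ωB97X-D/def2-SVP give for the same pair of quantities? On the same geometries, the calculation yields a 12.7 kcal/mol barrier in electronic energy above the separated molecules at ωB97X-D/def2-SVP//B3LYP-D3(BJ)/def2-SVP in the gas phase. Its value for the whole step is a reaction energy that comes to -41.8 kcal/mol in electronic energy between the separate, relaxed molecules of the two sides at ωB97X-D/def2-SVP//B3LYP-D3(BJ)/def2-SVP in the gas phase. With B3LYP-D3(BJ)/def2-SVP as the reference, ωB97X-D/def2-SVP//B3LYP-D3(BJ)/def2-SVP gives a barrier, counted from the separated molecules, that is 4.1 kcal/mol higher, in electronic energy in the gas phase.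

The remaining level pairs that second functional with another basis set, and the same two questions apply to ωB97X-D/6-311+G(d,p). The saddle point comes out with a 14.5 kcal/mol barrier in electronic energy above the separated molecules at ωB97X-D/6-311+G(d,p)//B3LYP-D3(BJ)/def2-SVP in the gas phase. The whole step has a reaction energy that comes to -37.7 kcal/mol in electronic energy between the separate, relaxed molecules of the two sides at ωB97X-D/6-311+G(d,p)//B3LYP-D3(BJ)/def2-SVP in the gas phase. With B3LYP-D3(BJ)/def2-SVP as the reference, ωB97X-D/6-311+G(d,p)//B3LYP-D3(BJ)/def2-SVP gives a barrier, counted from the separated molecules, that is 5.9 kcal/mol higher, in electronic energy in the gas phase.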